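`C[C:5](=[O:1])[C@@H:6](c1ccncc1)[SiH3:3]>>C/[C:5]([O:1][SiH3:3])=[CH:6]\c1ccncc1`

`COC(OC)[C@H:6]([SiH3:3])[C:5](C)=[O:1]>>COC(OC)/[CH:6]=[C:5](\C)[O:1][SiH3:3]`

As drawn, from left to right, either reaction is a 1,3-shift of a silyl group from carbon to oxygen.

The two structures differ at one spot, the group on C6. The 4-pyridyl member carries a pyridine ring there, joined through the ring carbon opposite the ring nitrogen. The dimethoxymethyl member carries a single carbon bearing one hydrogen and two methoxy groups. The rest of the drawing is shared. Each starting material is a methyl ketone: C5 is the carbonyl carbon, double-bonded to O1 and bonded to a methyl group. C6 is the carbon next to the carbonyl, and it holds a hydrogen, the silyl group through Si3, and the changed group. In both reactions Si3-O1 forms and Si3-C6 breaks, and the silyl group ends up on the carbonyl oxygen. C6-C5 rises to a double bond, and C5-O1 drops to a single bond. The changed group stands directly on C6, one of the two atoms of the breaking bond. Each product is a silyl enol ether: C5 keeps its methyl group and carries O1 with Si3 on it, and C6 keeps its hydrogen and the changed group. The pyridine ring and the two methoxy groups come through intact.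

The barriers are told at B3LYP-D3(BJ)/def2-SVP, in the gas phase, all of them; both kinds of energy are asked on one set of geometries, optimised at B3LYP-D3(BJ)/def2-SVP, with the harmonic frequencies from there; two barriers that lie 1.0 kcal/mol or less apart count as too close to call; the zero of both barriers is the reactant at its lowest located minimum; the zero-point-corrected energy is the electronic energy plus the zero-point energy of the harmonic vibrations.

The 4-pyridyl member's barrier stands at 26.4 kcal/mol and the dimethoxymethyl member's at 31.1 kcal/mol in electronic energy; between the two lies a gap of 4.7 kcal/mol, the 4-pyridyl member being the lower.

In the zero-point-corrected energy one finds a barrier of 26.0 kcal/mol for the 4-pyridyl member and of 30.5 kcal/mol for the dimethoxymethyl member; between the two lies a gap of 4.5 kcal/mol, the 4-pyridyl member being the lower.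

The barriers move by -0.4 kcal/mol for the 4-pyridyl member and by -0.6 kcal/mol for the dimethoxymethyl member between electronic energy and the zero-point-corrected energy; with its sign, as the dimethoxymethyl member's barrier less the 4-pyridyl member's, the gap reads +4.7 kcal/mol and then +4.5 kcal/mol: a move of 0.2 kcal/mol.

Over 196 counted pairs, made of 185 reactions of this class, a gap moves by 0.2 kcal/mol in the median where a barrier moves by 0.9 kcal/mol (sizes alone), and by 0.3 kcal/mol or less in eight pairs of ten; 127 of the pairs have a gap that is called in electronic energy: in the zero-point-corrected energy the order is kept in 122 of these, turned round in none and too close to call in 5; this pair is among those counted.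

For a further pair of this class, carry the gap over from electronic energy to the zero-point-corrected energy unchanged and allow 0.3 kcal/mol, which covers eight cases of ten; a barrier by itself moves by 0.9 kcal/mol in the median, at least twice as far as a gap (0.2 kcal/mol); what is counted is how the change of the kind of energy carries through a pair, not the error of the harmonic treatment.

Here the gap moves by 0.2 kcal/mol and so lies within the 0.3 kcal/mol that eight of ten keep; the 4-pyridyl member has the lower barrier in electronic energy and in the zero-point-corrected energy alike: the order holds.

How often such an estimate holds was counted on some computed cases of the class; for further cases it may hold less often.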